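What happens when this ring nitrogen meets this alkyl chloride, and how does the path run from one end to the other? Good question, and we can take it patiently, starting from what is drawn.

In `COc1cc[n:8]cc1` the atom to watch is N8, the ring nitrogen. The ring carbon opposite N8 bears a methoxy group. In `C=CC[CH2:9][Cl:3]` the atom to watch is C9, a methylene carbon that carries Cl3. The other neighbour of C9 is a second methylene, and that one leads on to a terminal double bond. The step as drawn is `COc1cc[n:8]cc1.C=CC[CH2:9][Cl:3]>>C=CC[CH2:9][n+:8]1ccc(OC)cc1.[Cl-:3]`. The step drawn here, read from left to right, is a Menshutkin-type alkylation of an azine at nitrogen by an alkyl halide. Two bonds change: N8-C9 forms and C9-Cl3 breaks. On the right N8 carries a positive formal charge, and Cl3 stands alone as chloride.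

From these structures one would expect the path to run in a single stage, with N8 arriving opposite Cl3 as C9-Cl3 stretches. The forecaster reasoned that bond formation and chloride loss were coupled, and it expected neither bond change to run ahead of the other. The transition state should then sit near the middle of the path. The forecaster thought the methoxy group would make N8 a somewhat better nucleophile. The chain on C9 should act as a simple primary alkyl group. The forecaster assumed that the polar medium would ease the growing charge separation and that it would bring the barrier down.

Now to the calculation: energies are given in electronic energy at B3LYP-D3(BJ)/ma-def2-SVP (with p functions on hydrogen) in a conductor-like polarizable continuum model of acetonitrile, unless something else is named, and a barrier is counted from the complex of the two partners; the geometries were optimised in that medium too. Bond orders are Wiberg bond orders in the IAO basis.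

For the atoms N8, C9 and Cl3, at 39% of the stretch of the path in which the bonds change the electronic energy at B3LYP-D3(BJ)/ma-def2-SVP (with p functions on hydrogen) in a conductor-like polarizable continuum model of acetonitrile is 16.7 kcal/mol above the complex of the two partners, with N8-C9 at 2.25 Å (bond order 0.27), C9-Cl3 at 2.31 Å (0.50). Where does the transition state lie? The transition state comes at 39% of the stretch of the path in which the bonds change. The blind forecast that the transition state would be central does not hold: judged by how far the bond changes have come, the transition state is early. At the transition state, C9-Cl3 is further along than N8-C9. Concerning the sequence of the two bond changes, the blind forecast that the two bonds would change together along the path has the numbers leaning against it: they put C9-Cl3 ahead, though not by enough on every measure for a firm call.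

The calculation gives a barrier in electronic energy above the complex of the two partners at B3LYP-D3(BJ)/ma-def2-SVP (with p functions on hydrogen) in a conductor-like polarizable continuum model of acetonitrile that comes to 16.7 kcal/mol. Beside it stands a barrier in electronic energy above the complex of the two partners at ωB97M-V/def2-TZVP//B3LYP-D3(BJ)/ma-def2-SVP (with p functions on hydrogen) in a conductor-like polarizable continuum model of acetonitrile that comes to 22.7 kcal/mol. The blind forecast of 24.0 kcal/mol for the barrier in electronic energy above the complex of the two partners at B3LYP-D3(BJ)/ma-def2-SVP (with p functions on hydrogen) in a conductor-like polarizable continuum model of acetonitrile was 7.3 kcal/mol too high. As for the shape of the path, the blind forecast that the path would run in one stage holds: the path has a single stage.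

Then turn to N8-C9 and C9-Cl3 once more: at 75% of the stretch of the path in which the bonds change the electronic energy at B3LYP-D3(BJ)/ma-def2-SVP (with p functions on hydrogen) in a conductor-like polarizable continuum model of acetonitrile is 4.8 kcal/mol above the complex of the two partners, with N8-C9 at 1.88 Å (bond order 0.67), C9-Cl3 at 2.68 Å (0.12). At 75% of that stretch the path is not yet at its end: the energy there lies 30.7 kcal/mol above the minimum at the product end of the path. The step as a whole has a reaction energy in electronic energy between the minima at the two ends of the path at B3LYP-D3(BJ)/ma-def2-SVP (with p functions on hydrogen) in a conductor-like polarizable continuum model of acetonitrile that comes to -25.9 kcal/mol. With the geometries unchanged, a better level, ωB97M-V/def2-TZVP, gives this step a reaction energy of -18.5 kcal/mol.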